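What is the barrier of this step in two kinds of calculation, and what should I allow for on a next step of its kind?

Start with what sits on the reacting atoms in `C[NH:1]/[C:4](O)=[N:7]\[CH2:2]C>>C[NH:1][CH2:2]C.O[C:4]#[N:7]`: N1 carries a methyl group and a hydrogen, C4 carries a hydroxyl group, and C2 is the methylene end of an ethyl group, while N7 bears nothing beyond C2 and C4. In this step a carbon-nitrogen bond forms, two carbon-nitrogen bonds break and a carbon-nitrogen double bond becomes a triple bond; the steps of its class, steps that start from one molecule, taken from a public data set and computed anew, all share this pattern of bonds between the same elements. Membership goes by the changing bonds and by which of them share an atom, not by what else the molecule bears; the largest member has 9 non-hydrogen atoms.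

The reactant is a single open-chain molecule in which C4 has three neighbours besides its bonds to nothing else: N1 by a single bond, the hydroxyl oxygen by a single bond, and N7 by a double bond. C2 is bonded to N7, and N1 lies on the far side of C4 from it. C2-N7 breaks and C2-N1 forms, so the ethyl group passes from N7 to N1. N1-C4 breaks as well, so one molecule becomes two. At the saddle point N1, C2, N7 and C4 form a ring of four atoms. In the products, N1 bears the ethyl group beside its methyl group and hydrogen, which makes a secondary amine, and C4 bears its hydroxyl group and a triple bond to N7, now a terminal nitrogen.

Counted from the minimum at the reactant end of the path: electronic energies, gas phase, geometries from B3LYP-D3(BJ)/def2-SVP throughout. The barrier of this step: 95.5 kcal/mol at M06-2X/def2-TZVP; 93.3 kcal/mol at ωB97M-V/def2-TZVP; the move, -2.2 kcal/mol. That move has a median of -1.3 kcal/mol in its class (36 steps computed alike) and runs from -2.0 kcal/mol to -0.4 kcal/mol in eight of ten: this step lies under the lower end of that span. For a next step of this class computed alike, add the class's median to its barrier at M06-2X/def2-TZVP and allow 0.9 kcal/mol either way for the barrier at ωB97M-V/def2-TZVP: eight of ten or more of the counted steps lay inside. Left as it stands, this step's 95.5 kcal/mol at M06-2X/def2-TZVP lies 2.2 kcal/mol from its barrier at ωB97M-V/def2-TZVP; the class's median added gives a sum of 94.2 kcal/mol, 0.9 kcal/mol away: within the allowance; that allowance is the span's longer side from the median: a step can lie beyond the end nearer the median and within the allowance. This step belongs to the 36 steps counted.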